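The groups on and next to the reacting atoms can be read directly from the reaction as drawn, `COCc1ccc([CH2:5][c:9]2[n:2][o:1][c:4](=O)[o:3]2)cc1>>COCc1ccc([CH2:5][N:2]=[C:9]=[O:3])cc1.O=[C:4]=[O:1]`. On the left stands one molecule; on the right stand two, the isocyanate `COCc1ccc([CH2:5][N:2]=[C:9]=[O:3])cc1` and carbon dioxide `O=[C:4]=[O:1]`. The heterocycle of the reactant is a five-membered ring. Going round it, the atoms are C9, N2, O1, C4 and O3, and O3 is bonded back to C9. C9 bears the methylene carbon C5 as its one substituent outside the ring. C5 carries two hydrogen atoms and joins C9 to a benzene ring. That benzene ring holds a methoxymethyl group para to C5; the atoms of this group bear no labels, and none of its bonds changes. N2 bears no substituent, and its two neighbours are C9 and O1. O1 likewise has two neighbours, N2 and C4. C4 carries an unlabelled carbonyl oxygen outside the ring, in addition to O1 and O3. O3 stands between C9 and C4.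

The step drawn here, read from left to right, is a loss of carbon dioxide from a dioxazolone to an isocyanate (the Lossen type).

Reading the bonds from left to right, one bond forms and three break. C5-N2 is the new bond. C5-C9 breaks, so the methylene carbon and its benzene ring pass from C9 to N2. N2-O1 breaks and C4-O3 breaks, so the ring is cut at two places and opens into two fragments. In the same step, C9-O3 rises to a double bond, and O1-C4 rises to a double bond. The atoms N2, C9 and O3 stay linked in one chain and become the isocyanate group, with C5 now on N2. C9, which bears C5 on the left, stands on the right between N2 and O3 with no carbon substituent. O3, bonded to both C9 and C4 on the left, ends bonded to C9 alone. C4 and O1, with the unlabelled oxygen, leave as carbon dioxide. C5 keeps its two hydrogen atoms and its benzene ring, and its remaining partner changes from the carbon C9 to the nitrogen N2. The four forming and breaking bonds are thus C5-N2, C5-C9, N2-O1 and C4-O3.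

How far a bond has come means the share that it has made of its change in Wiberg bond order between the path's two ends; energies are electronic, at B3LYP-D3(BJ)/def2-SVP, in the gas phase, counted from the minimum at the reactant end of the path. The barrier comes to 37.3 kcal/mol, the reaction energy to -43.5 kcal/mol. The saddle point in numbers: C5-N2 2.23 Å (bond order 0.13), C5-C9 1.58 Å (bond order 0.80), N2-O1 1.93 Å (bond order 0.35) and C4-O3 2.15 Å (bond order 0.19). The 65 steps of its class, computed alike, have a median of 45% for how far the four forming and breaking bonds have come at the saddle point, and eight of ten lie between 44% and 46%; here it is 45% on the mean: this step lies at that median. Up to a reaction energy of -46.0 kcal/mol, their median, these steps make up the more downhill half, with saddle points at a median of 45%; the other half at 46%: within a point of each other: in this class the two halves do not part; this step is of the less downhill half. Three classes, computed alike and ordered by their median reaction energies, each with that median and, behind it, the median of how far the bonds have come at its saddle points: this step's own class, 65 steps: -46.0 kcal/mol, 45%; 90 steps of the kind a Wolff rearrangement: -23.2 kcal/mol, 40%; 90 steps of the kind a retro-Diels-Alder loss of an alkyne from a 7-oxanorbornadiene to a furan: +11.2 kcal/mol, 60%. On a next step of this step's class allow for one point to either side of the class's median: eight of ten or more of its steps lie within that. At the more reliable ωB97M-V/def2-TZVP the median reaction energy for the Wolff rearrangement would be about -33 kcal/mol in place of -23.2 kcal/mol.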